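I start with the drawing. The two molecules are `CC(=O)N[c:5]1o[cH:1][cH:3][cH:4]1` and `COC(=O)C[CH:7]=[O:8]`. In the first, the acetamido group sits on C5, right next to the ring oxygen. C1, on the other side of that oxygen, carries only a hydrogen. C3 and C4 complete the five-membered ring. In the second, C7 is the aldehyde carbon, double-bonded to O8, and the methylene next to C7 carries the methyl ester group.

Now the fork. Two bonds must form, and I see two ways to pair the atoms. The ortho pairing makes C5-C7 and C1-O8: `CC(=O)N[c:5]1o[cH:1][cH:3][cH:4]1.COC(=O)C[CH:7]=[O:8]>>COC(=O)C[C@@H:7]1[C@@:5]2(NC(C)=O)O[C@H:1]([CH:3]=[CH:4]2)[O:8]1`. The meta pairing makes C1-C7 and C5-O8: `CC(=O)N[c:5]1o[cH:1][cH:3][cH:4]1.COC(=O)C[CH:7]=[O:8]>>COC(=O)C[C@H:7]1[C@@H:1]2O[C@@:5](NC(C)=O)([CH:4]=[CH:3]2)[O:8]1`. Along each path C3-C4 rises to a double bond and C7-O8 drops to a single bond. Each pairing comes in an endo and an exo form. That gives me four paths: endo ortho, endo meta, exo ortho and exo meta. The reacting atoms form a ring of six atoms at each transition state.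

What would one guess from the structures alone? The forecaster reasoned that the nitrogen lone pair of the acetamido group would push electron density through the ring toward C1. It reasoned that C7 would be the electrophilic end of the carbonyl group and O8 the nucleophilic end. The forecaster judged that C1 should bond to C7 and that O8 should close onto C5. The forecaster expected the ortho pairing to be a mismatch of polarity that should put both ortho barriers above both meta ones. Within each pairing, an endo path should lie below its exo partner through an attractive contact with the remaining alkene. The expected sequence would run endo meta, exo meta, endo ortho, exo ortho.

Unless something else is named, an energy here is an electronic energy at ωB97M-V/def2-TZVP on geometries from B3LYP-D3(BJ)/def2-SVP in the gas phase and a barrier is counted from the separated molecules. The blind forecast that the barriers would rise in the order the endo meta path, the exo meta path, the endo ortho path and the exo ortho path does not hold: in rising order of the barrier in electronic energy above the separated molecules at ωB97M-V/def2-TZVP//B3LYP-D3(BJ)/def2-SVP in the gas phase: the exo meta path, 15.2 kcal/mol, and the endo meta path, 15.7 kcal/mol, about the same; the exo ortho path, 19.7 kcal/mol; the endo ortho path, 21.6 kcal/mol.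

I take the two meta paths as a pair. The barrier in electronic energy above the separated molecules at ωB97M-V/def2-TZVP//B3LYP-D3(BJ)/def2-SVP in the gas phase of the endo meta path and that of the exo meta path lie 0.5 kcal/mol apart, which counts as about the same. I commit to that reading: the exo meta path and the endo meta path lie too close to name a winner. Now each ortho path against the exo meta path. The barrier in electronic energy above the separated molecules at ωB97M-V/def2-TZVP//B3LYP-D3(BJ)/def2-SVP in the gas phase of the exo ortho path lies 4.5 kcal/mol above that of the exo meta path. The barrier in electronic energy above the separated molecules at ωB97M-V/def2-TZVP//B3LYP-D3(BJ)/def2-SVP in the gas phase of the endo ortho path lies 6.4 kcal/mol above that of the exo meta path.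

Next I go to the transition states and look at the two new bonds. The bond orders are of Wiberg's kind, in the IAO basis, at B3LYP-D3(BJ)/def2-SVP. The endo ortho path shows 1.90 Å for C5-C7 and 1.96 Å for C1-O8 at the transition state of the endo ortho path, and the two forming bonds have made 53% of their change in bond order on average. The exo ortho path comes with 1.92 Å for C5-C7 and 1.97 Å for C1-O8 at the transition state of the exo ortho path, and the two forming bonds have made 52% of their change in bond order on average.

On to the meta pairing. The endo meta path has 1.79 Å for C1-C7 and 2.08 Å for C5-O8 at the transition state of the endo meta path, and the two forming bonds have made 53% of their change in bond order on average. Here I compare the two new bonds directly: at the transition state of the endo meta path, C5-O8 is less advanced than C1-C7. The exo meta path has 1.81 Å for C1-C7 and 2.11 Å for C5-O8 at the transition state of the exo meta path, and the two forming bonds have made 50% of their change in bond order on average. The same comparison applies here: at the transition state of the exo meta path, C1-C7 is further along than C5-O8.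

Where do these saddle points sit along the path? The transition state is central in all four paths. How evenly do the two bonds form? In rising order of the synchronicity at the transition state: the exo meta path, 0.62, and the endo meta path, 0.65, about the same; the exo ortho path, 0.83, and the endo ortho path, 0.84, about the same.

That leaves the products. The exo meta path comes to a reaction energy on the exo meta path of -5.3 kcal/mol in electronic energy between the separate, relaxed molecules of the two sides at ωB97M-V/def2-TZVP//B3LYP-D3(BJ)/def2-SVP in the gas phase. For the endo meta path I have a reaction energy on the endo meta path of -4.3 kcal/mol in electronic energy between the separate, relaxed molecules of the two sides at ωB97M-V/def2-TZVP//B3LYP-D3(BJ)/def2-SVP in the gas phase. The exo ortho path shows a reaction energy on the exo ortho path of -4.3 kcal/mol in electronic energy between the separate, relaxed molecules of the two sides at ωB97M-V/def2-TZVP//B3LYP-D3(BJ)/def2-SVP in the gas phase. The endo ortho path has a reaction energy on the endo ortho path of -4.2 kcal/mol in electronic energy between the separate, relaxed molecules of the two sides at ωB97M-V/def2-TZVP//B3LYP-D3(BJ)/def2-SVP in the gas phase.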